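Take the step `CC(C)(C)c1cc[c:7]([O:3][C:1](C)=[S:2])cc1>>CC(C)(C)c1cc[c:7]([S:2][C:1](C)=[O:3])cc1` and start with the two bonds it asks for: C7-S2 forms and C7-O3 breaks. The step drawn here, read from left to right, is a 1,3 shift of an aryl group from oxygen to sulfur in O-aryl thiono compounds.

What else changes between the two drawings? O3-C1 rises to a double bond, and C1-S2 drops to a single bond. Now, what sits on these atoms? C7 belongs to a six-membered carbon ring, and a tert-butyl group stands on the ring carbon opposite C7. C1 carries a methyl group and holds both O3 and S2, so C7 leaves one end of this unit and arrives at the other end.

That leaves you with some plain questions. How long are the two bonds at C7 at the saddle point? Where between reactant and product does that structure lie? What happens to the charge on O3 and S2? And how high is the climb?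

Begin with the geometry. The bond that has to go begins as C7-O3 measuring 1.39 Å at the reactant end of the path. Then comes C7-S2 at 2.30 Å and C7-O3 at 1.88 Å at the transition state. The new bond ends up as C7-S2 measuring 1.78 Å at the product end of the path.

Lengths of two different bonds are awkward to compare, so turn to bond orders, and here the charges are IAO charges and the bond orders are of Wiberg's kind, in the IAO basis, at B3LYP-D3(BJ)/def2-SVP. The optimised structure has C7-S2 with a bond order of 0.53 at the transition state and C7-O3 with a bond order of 0.42. Which of the two has come further? Measured against its own end point, C7-S2 has covered 52% of the way to its product bond order, and C7-O3 has covered 55% of the way to its product bond order. So the answer is this: C7-O3 and C7-S2 are about equally far along at the transition state. The computed path also gives a synchronicity of 0.96 at the transition state. The two forming and breaking bonds have made 53% of their change in bond order on average at the transition state, and the transition state is central. The path has a single stage.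

What about the two bonds at C1, the ones you read off the drawings? In the same structure you find O3-C1 with a bond order of 1.50 at the transition state and C1-S2 with a bond order of 1.37.

Next, the charges on the two atoms trading places at C7. The sulfur end starts from S2 with a charge of -0.15 e at the reactant end of the path and arrives at S2 with a charge of -0.05 e at the transition state. For the oxygen end, the pair is O3 with a charge of -0.28 e at the reactant end of the path and O3 with a charge of -0.35 e at the transition state.

Now you are ready for the energies. Energies are given in electronic energy at ωB97M-V/def2-TZVP//B3LYP-D3(BJ)/def2-SVP in the gas phase and a barrier is counted from the reactant at its lowest located minimum, unless something else is named.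

How high is the climb? The calculation gives a barrier of 44.6 kcal/mol in electronic energy above the reactant at its lowest located minimum at ωB97M-V/def2-TZVP//B3LYP-D3(BJ)/def2-SVP in the gas phase. And where does the step end? It ends at a reaction energy of -12.2 kcal/mol in electronic energy between the reactant and the product, each at its lowest located minimum at ωB97M-V/def2-TZVP//B3LYP-D3(BJ)/def2-SVP in the gas phase.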